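I read the groups off the drawing first: `C[N-:6][N+:4]#[C:9]C(F)(F)F.CC[C:8]#[C:5]C>>CC[c:8]1[n:6](C)[n:4][c:9](C(F)(F)F)[c:5]1C`. C9 carries a trifluoromethyl group and is triple-bonded to N4. N4 holds the formal positive charge and is bonded to N6. N6 carries a methyl group and the formal negative charge. On the other partner, C5 carries a methyl group and C8 carries an ethyl group. Two bonds form: C9-C5 and N6-C8. The product is a ring of five atoms.

The step drawn here, read from left to right, is a 1,3-dipolar cycloaddition of a nitrile imine to an alkyne.

Now I weigh what one would expect from these structures. The forecaster reasoned that the trifluoromethyl group would lower the frontier orbitals of the dipole. It reasoned that the two alkyl groups would raise the electron density of the triple bond, and that this pairing should keep the barrier down. The forecaster argued that the groups at both alkyne ends would encumber the approach. It thought the triple bond would have to bend on the way to the saddle point. The forecaster concluded that the barrier should stand above that of a simple terminal alkyne. The forecaster expected an exothermic step because two pi bonds would give way to two sigma bonds and the new ring would add its own stabilization.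

I need numbers now, so I fix the terms: energies are given in electronic energy at ωB97M-V/def2-TZVP//B3LYP-D3(BJ)/def2-SVP in the gas phase, unless something else is named, and a barrier is counted from the separated molecules. How high is the saddle point? The calculation gives a 10.2 kcal/mol barrier in electronic energy above the separated molecules at ωB97M-V/def2-TZVP//B3LYP-D3(BJ)/def2-SVP in the gas phase. The blind forecast of 17.0 kcal/mol for the barrier in electronic energy above the separated molecules at ωB97M-V/def2-TZVP//B3LYP-D3(BJ)/def2-SVP in the gas phase lies 6.8 kcal/mol over the calculated value.

Next question: where do I start counting? The two partners also form a complex, and that minimum is a second place to start. Here I get a 14.2 kcal/mol barrier in electronic energy above the complex of the two partners at ωB97M-V/def2-TZVP//B3LYP-D3(BJ)/def2-SVP in the gas phase. Counted from the complex of the two partners the barrier in electronic energy at B3LYP-D3(BJ)/def2-SVP in the gas phase is 6.2 kcal/mol higher than counted from the separated molecules. Keep basis-set superposition in mind: with a double-zeta basis, partners that sit close use each other's basis functions, so the complex and the saddle point both come out a few kcal/mol too low relative to the separated molecules.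

I move on to the method. I keep the geometries and change only the level. Keeping the structures of the saddle point and of the minima on both sides as B3LYP-D3(BJ)/def2-SVP gave them, the barrier in electronic energy above the separated molecules in the gas phase is 5.3 kcal/mol at B3LYP-D3(BJ)/def2-SVP, 4.0 kcal/mol at B3LYP-D3(BJ)/6-31G(d), 7.8 kcal/mol at M06-2X/6-31G(d), 8.5 kcal/mol at ωB97X-D/def2-SVP and 10.2 kcal/mol at ωB97M-V/def2-TZVP. I take the shifts one at a time. First, set against B3LYP-D3(BJ)/def2-SVP, B3LYP-D3(BJ)/6-31G(d)//B3LYP-D3(BJ)/def2-SVP lowers the barrier, counted from the separated molecules, by 1.3 kcal/mol, both in electronic energy in the gas phase. Next, set against B3LYP-D3(BJ)/def2-SVP, M06-2X/6-31G(d)//B3LYP-D3(BJ)/def2-SVP raises the barrier, counted from the separated molecules, by 2.5 kcal/mol, both in electronic energy in the gas phase. Then, set against B3LYP-D3(BJ)/def2-SVP, ωB97X-D/def2-SVP//B3LYP-D3(BJ)/def2-SVP raises the barrier, counted from the separated molecules, by 3.2 kcal/mol, both in electronic energy in the gas phase.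

Last comes the medium, with four models in turn. First, going from the gas phase to a conductor-like polarizable continuum model of toluene at B3LYP-D3(BJ)/def2-SVP, in electronic energy, raises the barrier, counted from the separated molecules, by 1.4 kcal/mol. Next, going from the gas phase to the SMD (solvation model based on density) continuum model of toluene at B3LYP-D3(BJ)/def2-SVP, in electronic energy, raises the barrier, counted from the separated molecules, by 1.8 kcal/mol. Then, going from the gas phase to a conductor-like polarizable continuum model of acetonitrile at B3LYP-D3(BJ)/def2-SVP, in electronic energy, raises the barrier, counted from the separated molecules, by 2.4 kcal/mol. Finally, going from the gas phase to the SMD (solvation model based on density) continuum model of acetonitrile at B3LYP-D3(BJ)/def2-SVP, in electronic energy, raises the barrier, counted from the separated molecules, by 2.7 kcal/mol.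

That leaves where the step leads. The path has a reaction energy of -111.8 kcal/mol in electronic energy between the minima at the two ends of the path at ωB97M-V/def2-TZVP//B3LYP-D3(BJ)/def2-SVP in the gas phase. I also find a reaction energy of -108.0 kcal/mol in electronic energy between the minima at the two ends of the path at B3LYP-D3(BJ)/def2-SVP in the gas phase. The two sides show a reaction energy of -115.8 kcal/mol in electronic energy between the separate, relaxed molecules of the two sides at ωB97M-V/def2-TZVP//B3LYP-D3(BJ)/def2-SVP in the gas phase. The blind forecast of -72.0 kcal/mol for the reaction energy in electronic energy between the separate, relaxed molecules of the two sides at ωB97M-V/def2-TZVP//B3LYP-D3(BJ)/def2-SVP in the gas phase lies 43.8 kcal/mol over the calculated value.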